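Hydrogen move along a chain, notes for later. In `C=C/[CH:3]=[CH:6]\[CH:7]=[CH:8]/[CH2:5]F` a vinyl group sits on C3, and C5 carries the fluorine and H5. Between those two ends runs the chain C3, C6, C7, C8, C5, with double bonds at C3-C6 and C7-C8. On the way to `C=C[CH2:3]/[CH:6]=[CH:7]\[CH:8]=[CH:5]\F`, H5-C5 breaks and H5-C3 forms. C5-C8 and C7-C6 each rise to a double bond, while C8-C7 and C6-C3 each drop to a single bond. The fluorine stays on C5.

All of this passes through one saddle point. How high is it? And when I write "the barrier", which kind of energy do I mean, and where does the count start?

Convention first: what follows is electronic energy at ωB97M-V/def2-TZVP on geometries from B3LYP-D3(BJ)/def2-SVP in the gas phase wherever nothing else is named, with each barrier counted from the reactant at its lowest located minimum. For this shift the calculation gives a 38.7 kcal/mol barrier in electronic energy above the reactant at its lowest located minimum at ωB97M-V/def2-TZVP//B3LYP-D3(BJ)/def2-SVP in the gas phase. That is the bare number, and the other kinds of energy go on top of it, one at a time.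

With zero-point energy included, the saddle point stands at a 35.3 kcal/mol barrier in electronic energy with zero-point energy above the reactant at its lowest located minimum at ωB97M-V/def2-TZVP//B3LYP-D3(BJ)/def2-SVP in the gas phase.

The enthalpy of activation is the difference in enthalpy between the transition state and the reactant. Here the computed value is a 34.6 kcal/mol barrier in enthalpy above the reactant at its lowest located minimum at ωB97M-V/def2-TZVP//B3LYP-D3(BJ)/def2-SVP in the gas phase.

Free energy comes next, and the calculation has a 36.9 kcal/mol barrier in free energy (harmonic, 1 atm) above the reactant at its lowest located minimum at ωB97M-V/def2-TZVP//B3LYP-D3(BJ)/def2-SVP in the gas phase. Swapping the treatment of the low modes brings a 36.3 kcal/mol barrier in free energy (low modes after Grimme, 1 atm) above the reactant at its lowest located minimum at ωB97M-V/def2-TZVP//B3LYP-D3(BJ)/def2-SVP in the gas phase.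

The final knob is the standard state. For the harmonic treatment the entry is a 36.9 kcal/mol barrier in free energy (harmonic, 1 M) above the reactant at its lowest located minimum at ωB97M-V/def2-TZVP//B3LYP-D3(BJ)/def2-SVP in the gas phase. For the Grimme treatment it is a 36.3 kcal/mol barrier in free energy (low modes after Grimme, 1 M) above the reactant at its lowest located minimum at ωB97M-V/def2-TZVP//B3LYP-D3(BJ)/def2-SVP in the gas phase.

Now the zero. One molecule reacts here, a single species at each end. The reactant end of the path is a minimum in its own right, and so a starting point of its own. Counted from there, the computed path has a 34.9 kcal/mol barrier in electronic energy above the minimum at the reactant end of the path at ωB97M-V/def2-TZVP//B3LYP-D3(BJ)/def2-SVP in the gas phase.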